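Notes to self on the fragmentation `[H]/N=[C:2](\[O:7][C:6]#[N:4])[O:9]C>>C[O:9][N+:4]#[C-:6].N=[C:2]=[O:7]`. Start with what is drawn in `[H]/N=[C:2](\[O:7][C:6]#[N:4])[O:9]C`. C2 is the central carbon. It carries three heteroatoms: an imine nitrogen with one hydrogen, the oxygen O9 with its methyl group, and the oxygen O7. O7 is joined to C6, and C6 is triply bonded to N4, the end of the chain. The products are `C[O:9][N+:4]#[C-:6]` and `N=[C:2]=[O:7]`.

Reading the two sides against each other gives the bond list. O9-N4 forms. O7-C6 breaks. C2-O9 breaks. C2-O7 rises to a double bond. The methyl group stays on O9 throughout, and no hydrogen moves. The atoms C2, O7, C6, N4 and O9 are the ones that take part.

What would one say from the structures alone? The forecaster reasoned that a new nitrogen-oxygen bond is a weak and awkward one to make. It reasoned that an isocyanide with oxygen on its nitrogen is a costly species, so the barrier should exceed that of ordinary sigmatropic shifts. On the sequence, the forecaster pictured the imine nitrogen lone pair pushing toward C2 and expelling O9. The forecaster thought that O7 would not release C6 until O9 has reached N4. Hence O9-N4 was expected to change before O7-C6. The forecaster argued that the transition state should lie late, since the products were expected to be costly. The forecaster concluded that the path would run in two stages, with the shift of O9 to N4 expected in one stage and the parting at O7-C6 expected in the other.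

Now along the computed path. Conventions, to be fixed once: unless something else is named, an energy here is an electronic energy at B3LYP-D3(BJ)/def2-SVP in the gas phase, and a barrier is counted from the minimum at the reactant end of the path. Also, the bond orders are of Wiberg's kind, in the IAO basis and the charges are IAO charges.

Near the reactant end of the stretch, the thing to look at is the distance between O9 and N4 and the state of the two old bonds: at 4% of the stretch of the path in which the bonds change the electronic energy at B3LYP-D3(BJ)/def2-SVP in the gas phase is 49.7 kcal/mol above the minimum at the reactant end of the path, with O9-N4 at 1.95 Å (bond order 0.15), O7-C6 at 1.34 Å (1.09), C2-O9 at 1.33 Å (1.07).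

Where is the top? In the calculation, the transition state lies at 53% of the stretch of the path in which the bonds change. The climb comes out as a 91.2 kcal/mol barrier in electronic energy above the minimum at the reactant end of the path at B3LYP-D3(BJ)/def2-SVP in the gas phase. A single point on the same geometry yields a 90.0 kcal/mol barrier in electronic energy above the minimum at the reactant end of the path at ωB97M-V/def2-TZVP//B3LYP-D3(BJ)/def2-SVP in the gas phase. Concerning the height, the blind forecast of 48.0 kcal/mol for the barrier in electronic energy above the minimum at the reactant end of the path at B3LYP-D3(BJ)/def2-SVP in the gas phase lies 43.2 kcal/mol under the calculated value. The blind forecast that the transition state would be late holds: judged by how far the bond changes have come, the transition state is late.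

How do the bonds stand relative to each other at the top? There, at the transition state, O9-N4 is further along than O7-C6. Over the path as a whole, O9-N4 is half changed at 25% of the stretch of the path in which the bonds change, and O7-C6 is half changed at 51% of that stretch. As to the sequence: the blind forecast that O9-N4 would change before O7-C6 along the path holds: along the path O9-N4 changes before O7-C6.

Past the top, check how much of the links from C2 to O9 and from O7 to C6 is left, and what the new bond looks like: at 77% of the stretch of the path in which the bonds change the electronic energy at B3LYP-D3(BJ)/def2-SVP in the gas phase is 82.3 kcal/mol above the minimum at the reactant end of the path, with O9-N4 at 1.36 Å (bond order 0.99), O7-C6 at 2.08 Å (0.20), C2-O9 at 1.96 Å (0.22).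

Remaining question: how many stages does the path have? The blind forecast that the path would run in two stages does not hold: the path has a single stage.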